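Look at the groups on the reacting atoms in `CC(C)O[c:4]1[n:8][n:3][cH:5][n:1][n:6]1.C[C:9]#[CH:10]>>CC(C)O[C@@:4]12[N:8]=[N:3][C@@H:5]([N:1]=[N:6]1)[C:9](C)=[CH:10]2`. As drawn, from left to right, this step is a Diels-Alder reaction of an azine with an alkyne. What do you find on the azine? C4 carries an isopropoxy group through its oxygen, and C5 carries a single hydrogen. And on the alkyne? C9 bears a methyl group and C10 bears a hydrogen. What are the two molecules on the left? The azine is a six-membered ring of two carbons and four nitrogens, and its partner is propyne, an alkyne of three carbons with a hydrogen on its end. What stands on the right? You find one bicyclic molecule, with C4 and C5 as its bridgeheads, linked by three bridges of two atoms each: N8-N3, N6-N1 and C10-C9. Which bonds are new? C4-C10 and C5-C9 form, and these two bonds tie the ends of the alkyne to the ring carbons. Which bonds are gone? None is gone outright; the other changes are changes of order. N6-N1 and N8-N3 each rise to a double bond. C4-N6, C4-N8, N1-C5 and N3-C5 each drop to a single bond. C10-C9, triple on the left, is a double bond on the right. The comparison is of electronic energies in the gas phase; each reaction energy is taken between the separate, relaxed molecules of the two sides; both levels are run on one set of geometries, from B3LYP-D3(BJ)/def2-SVP. This step's reaction energy is -34.5 kcal/mol at B3LYP-D3(BJ)/def2-SVP and -29.2 kcal/mol at B3LYP-D3(BJ)/def2-TZVP, a shift of +5.3 kcal/mol. In this class, with 182 steps counted, shifts run from +4.1 kcal/mol to +6.1 kcal/mol in eight cases of ten, with a median of +5.2 kcal/mol; among those counted, this step lies inside that span. For a further step of this class, the estimate of the reaction energy at B3LYP-D3(BJ)/def2-TZVP is the value at B3LYP-D3(BJ)/def2-SVP plus 5.2 kcal/mol; 1.1 kcal/mol is the margin, that span's farthest reach from its median; that margin is on the change of level alone. On this step: -34.5 kcal/mol plus 5.2 kcal/mol gives -29.3 kcal/mol; at B3LYP-D3(BJ)/def2-TZVP the calculation gives -29.2 kcal/mol, 0.1 kcal/mol away, inside the margin; without the median shift the two values lie 5.3 kcal/mol apart.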